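The groups at the reacting atoms can be read straight off the drawing: `CC(=O)[N-:8][N+:4](C)=[CH2:6].C[C:5]#[C:7]C=O>>CC(=O)[N:8]1[N:4](C)[CH2:6][C:7](C=O)=[C:5]1C`. The step drawn here, read from left to right, is a 1,3-dipolar cycloaddition of an azomethine imine to an alkyne.

The first molecule, `[CH2:6]=[N+:4](C)[N-:8]C(C)=O`, has a chain of three reacting atoms: C6, N4 and N8. N8 carries an acetyl group and a formal negative charge. N4 carries a methyl group and a formal positive charge, and a double bond joins it to C6, a methylene end with two hydrogens and no other group. The second molecule, `C[C:5]#[C:7]C=O`, is a small alkyne in which a triple bond joins C5 and C7. C5 carries a methyl group and C7 carries an aldehyde group. The carbonyl carbon of the acetyl group is bonded directly to N8 and the aldehyde carbon directly to C7, so each of these two atoms has a carbonyl group right beside it. The product, `CC(=O)[N:8]1[C:5](C)=[C:7](C=O)[CH2:6][N:4]1C`, is a single molecule built on a five-membered ring. Two bonds form in the step. C6-C7 is a new bond between the methylene end and the aldehyde-bearing alkyne carbon. N8-C5 is a new bond between the acetyl-bearing nitrogen and the methyl-bearing alkyne carbon. C6-N4 drops to a single bond, and C7-C5 drops to a double bond. The formal charges on N8 and N4 are gone on the product side.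

Both reaction energies are differences between the separate, relaxed molecules of the two sides, product side less reactant side; geometries, harmonic frequencies and energies are all computed at B3LYP-D3(BJ)/def2-SVP in the gas phase; throughout this class two molecules become one; free energies are for ideal gases at 298.15 K, each species at 1 atm. The electronic reaction energy of this step, -71.6 kcal/mol, becomes -51.9 kcal/mol in free energy: the correction amounts to +19.7 kcal/mol. The entropy term alone comes to +16.4 kcal/mol: the product is one molecule where two moved and turned freely, and that motion is now vibration; the rest of the correction, +3.3 kcal/mol, is zero-point energy and thermal enthalpy. Whatever the class, over 22,021 computed steps in which two molecules become one, the largest with 28 non-hydrogen atoms, the correction has a median of +18.1 kcal/mol, and four in five lie between +16.1 kcal/mol and +19.7 kcal/mol; without a class to go by, the estimate is the electronic reaction energy plus 18.1 kcal/mol, give or take 2.0 kcal/mol. That count is mostly of cycloadditions, though, and a whole class of any kind can lie outside its margin, often at about 15 kcal/mol. Set apart as this class, 137 counted steps show a median correction of +18.1 kcal/mol, with +16.6 kcal/mol to +19.4 kcal/mol for four in five; the step told here stands over that range. On a further step of the class the estimate of the reaction energy in free energy is its electronic reaction energy plus 18.1 kcal/mol, give or take 1.5 kcal/mol (how far that range reaches from its median); what the margin covers is the correction's spread, not the error of a reaction energy. For this step the coarser estimate is -53.5 kcal/mol, the computed value -51.9 kcal/mol: 1.6 kcal/mol away, inside the coarser rule's margin of 2.0 kcal/mol. Worked with the class's median, -71.6 kcal/mol plus 18.1 kcal/mol comes to -53.5 kcal/mol, 1.6 kcal/mol from the computed -51.9 kcal/mol, outside the class's margin of 1.5 kcal/mol; here the two rules come equally near.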